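`[H]/[N:2]=[NH+:5]\[CH2-:4].N[CH:6]=O`

Two bonds have to be made, C4-H6 and N2-C6, and one has to be given up, C6-H6. The reaction is `[H]/[N:2]=[NH+:5]\[CH2-:4].N[CH:6]=O>>N[C:6](=O)[NH:2][NH:5][CH3:4]`. In `[H]/[N:2]=[NH+:5]\[CH2-:4]` three heavy atoms stand in a row: N2 carries one hydrogen and is drawn doubly bonded to N5, N5 bears the formal positive charge and a hydrogen of its own, and C4 is a methylene end with the formal negative charge. In `N[CH:6]=O` the carbon C6 holds an amino group, a doubly bonded oxygen and the hydrogen H6. The product `N[C:6](=O)[NH:2][NH:5][CH3:4]` shows where each atom ends up. N2 is attached to C6, H6 has passed from C6 to C4, and C4 is now part of a methyl group. The formal charges on N5 and C4 are gone. The bond N2-N5 drops to a single bond in the drawing. The carbonyl oxygen and the amino group on C6 are the same on both sides of the arrow. At the saddle point the reacting atoms H6, C4, N5, N2 and C6 form a ring of five atoms, so the chain of three heavy atoms spans the bond between C6 and H6 with its two ends. The structures say which bonds change; they give no height for the saddle point. How high does it lie above the two separated molecules, and how does that number depend on the level at which the energy is evaluated? To fix the convention, what follows is electronic energy at B3LYP-D3(BJ)/def2-SVP in the gas phase wherever nothing else is named, with each barrier counted from the separated molecules. The optimisation of the saddle point and of the minima on both sides gives a barrier in electronic energy above the separated molecules at B3LYP-D3(BJ)/def2-SVP in the gas phase that comes to 22.5 kcal/mol. Every other level is a single point on those same geometries. With the same basis set, the calculation yields a barrier in electronic energy above the separated molecules at B3LYP/def2-SVP//B3LYP-D3(BJ)/def2-SVP in the gas phase that comes to 26.7 kcal/mol. Against the geometry's own level, in electronic energy in the gas phase, the change from B3LYP-D3(BJ)/def2-SVP to B3LYP/def2-SVP//B3LYP-D3(BJ)/def2-SVP raises the barrier, counted from the separated molecules, by 4.2 kcal/mol. Next in line stands a barrier in electronic energy above the separated molecules at M06-2X/def2-TZVP//B3LYP-D3(BJ)/def2-SVP in the gas phase that comes to 28.2 kcal/mol. Here, in electronic energy in the gas phase, the change from B3LYP-D3(BJ)/def2-SVP to M06-2X/def2-TZVP//B3LYP-D3(BJ)/def2-SVP raises the barrier, counted from the separated molecules, by 5.6 kcal/mol. The remaining single point returns a barrier in electronic energy above the separated molecules at ωB97M-V/def2-TZVP//B3LYP-D3(BJ)/def2-SVP in the gas phase that comes to 26.9 kcal/mol. For this level, in electronic energy in the gas phase, the change from B3LYP-D3(BJ)/def2-SVP to ωB97M-V/def2-TZVP//B3LYP-D3(BJ)/def2-SVP raises the barrier, counted from the separated molecules, by 4.4 kcal/mol.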